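I take the step as drawn: `C1CC[CH:8]=[N+:7]([O-:5])C1.c1cc(C[C:9]#[CH:6])co1>>c1cc(C[C:9]2=[CH:6][O:5][N:7]3CCCC[C@H:8]32)co1`.

The forecaster thought of the dipole at once: C8, N7 and O5 would carry it. As drawn, from left to right, this step is a 1,3-dipolar cycloaddition of a nitrone to an alkyne. Partner A is `[O-:5][N+:7]1=[CH:8]CCCC1`, which bears O5, N7 and C8, and partner B is `[CH:6]#[C:9]Cc1ccoc1`, which bears C6 and C9.

I read the structures before anything else. Partner A is a six-membered ring. O5 is bonded to N7, and N7 is double-bonded to C8. C8 carries one hydrogen. In partner B, C9 carries the methylene link to the furan ring. C6 is the terminal carbon. Two bonds must form: C8-C9 and O5-C6. C8-N7 drops to a single bond, and C9-C6 drops to a double bond. Five atoms make the new ring: C8, C9, C6, O5 and N7. That much is fixed.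

Now the reasoning from the structures alone. The forecaster judged alkynes a bit less reactive than alkenes toward nitrones. It thought the furylmethyl group on C9 would make this joining cost a little more than bonding at the terminal end. From these two points it guessed a barrier above the complex of the two partners. The forecaster pictured the carbon-carbon bond as the more developed of the two, and it pictured the carbon-oxygen bond as trailing. The forecaster argued that two new bonds and a new ring should make the step strongly exothermic. It concluded that the transition state should come early.

Now I turn to the calculation. Is there a true saddle point? The optimised structure has a single imaginary frequency of 424i cm-1. C8-C9 makes up 56% of the stretching of the two forming bonds in the imaginary mode, and O5-C6 makes up 44% of the stretching of the two forming bonds in the imaginary mode.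

I start with the carbon-carbon bond. The computed structure has C8-C9 measuring 2.20 Å at the transition state. The forecast of 2.20 Å for C8-C9 proved exactly right, which counts as a hit.

Next comes the carbon-oxygen bond, with O5-C6 measuring 2.02 Å. The forecast of 2.32 Å for O5-C6 proved 0.30 Å too long.

For scale, I note the other end of the path, with C8-C9 measuring 1.52 Å at the product end of the path and O5-C6 measuring 1.36 Å.

How far along are the new bonds? I fix the terms here: charges are IAO charges and bond orders are Wiberg bond orders in the IAO basis, at B3LYP-D3(BJ)/def2-SVP. The bond order of C8-C9 at the transition state, 0.35, and that of O5-C6, 0.37, are about the same. The bonds already present in the partners stand at a bond order of 1.37 for C8-N7 at the transition state, a bond order of 2.45 for C9-C6 and a bond order of 1.20 for O5-N7. Along the path the bonds change in one stage, and along the path C8-C9 and O5-C6 change together. On average the two forming bonds stand at 35% of their change in bond order at the transition state. The blind forecast that the transition state would be early holds: this is an early transition state.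

Does charge move between the partners? Partner A has given up 0.06 e of charge at the transition state, and partner B has taken up 0.06 e of charge at the transition state.

Energies are next, and I need one convention for them: unless something else is named, barriers are counted from the complex of the two partners and given in electronic energy, in the gas phase, at ωB97M-V/def2-TZVP//B3LYP-D3(BJ)/def2-SVP.

Which orbital pair matters? The gap from the HOMO of partner A to the LUMO of partner B at B3LYP-D3(BJ)/def2-SVP, 5.8 eV, and the gap from the HOMO of partner B to the LUMO of partner A at B3LYP-D3(BJ)/def2-SVP, 5.9 eV, are about the same.

Distortion is the next item: the electronic distortion energy of partner A at B3LYP-D3(BJ)/def2-SVP in the gas phase, 13.5 kcal/mol, and that of partner B, 13.1 kcal/mol, are about the same. Against that cost stands an electronic interaction energy of -18.4 kcal/mol between the two distorted partners at the transition state at B3LYP-D3(BJ)/def2-SVP in the gas phase.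

Over the whole step the calculation gives a -38.7 kcal/mol reaction energy at ωB97M-V/def2-TZVP//B3LYP-D3(BJ)/def2-SVP in the gas phase, in electronic energy, between the minima at the two ends of the path.

One question remains: how high is the climb?

With the saddle point and the minima on both sides kept as optimised at B3LYP-D3(BJ)/def2-SVP, the barrier in electronic energy above the complex of the two partners in the gas phase comes to 18.1 kcal/mol at B3LYP-D3(BJ)/def2-SVP, 20.9 kcal/mol at B3LYP-D3(BJ)/def2-TZVP, 21.9 kcal/mol at M06-2X/6-311+G(d,p), 23.1 kcal/mol at ωB97X-D/def2-TZVP and 21.3 kcal/mol at ωB97M-V/def2-TZVP. The blind forecast of 16.5 kcal/mol for the barrier in electronic energy above the complex of the two partners at ωB97M-V/def2-TZVP//B3LYP-D3(BJ)/def2-SVP in the gas phase proved 4.8 kcal/mol too low.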